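`C[Si](C)(C)[C:1]1=[CH:2][C:9](=[O:6])[C:10](=[O:3])[O:5]1>>C[Si](C)(C)[C:1]([CH:2]=[C:9]=[O:6])=[O:5].[C-:10]#[O+:3]`

`Cl[C:1]1=[CH:2][C:9](=[O:6])[C:10](=[O:3])[O:5]1>>Cl[C:1]([CH:2]=[C:9]=[O:6])=[O:5].[C-:10]#[O+:3]`

The two reactions shown share their class: either one, taken from left to right as drawn, is a loss of carbon monoxide from a furan-2,3-dione to an alpha-oxoketene.

The one change between the two structures is the group on C1: trimethylsilyl in the trimethylsilyl member, chloro in the chloro member. Left-hand side of each reaction: one molecule, a five-membered ring. Going round it from C1: C2, C9, C10, O5, and back to C1. C9 carries O6 and C10 carries O3, both as carbonyl oxygens. Right-hand side: two molecules, an open-chain alpha-oxoketene and carbon monoxide. The bond changes are the same in both members. O5-C10 and C10-C9 are gone, and that opens the ring. The right-hand side holds no bond between atoms that are unbonded on the left-hand side. O5-C1 rises to a double bond, making O5 a carbonyl oxygen on C1. C2-C1 drops to a single bond, and C9-C2 rises to a double bond. C10-O3, drawn double on the left-hand side, is the triple bond of carbon monoxide on the right-hand side. On both sides the changed group stands on C1, itself an atom of O5-C1 and C2-C1. C1 is bonded to O5, an atom of the broken O5-C10; C10-C9 lies further off. On the right-hand side the group belongs to the alpha-oxoketene.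

Reactants and products keep their gas-phase structures, and the solvent model is applied to these in a single-point calculation; lower means further towards the negative; at 1.0 kcal/mol or less apart, two reaction energies are too close to call; the four reaction energies are electronic energies, computed at B3LYP-D3(BJ)/def2-SVP; for both members the reaction energy is taken between the separate, relaxed molecules of the two sides, right-hand side less left-hand side.

Taken in the gas phase, the reaction energy is 24.3 kcal/mol in the trimethylsilyl member's case and 7.3 kcal/mol in the chloro member's: the chloro member is lower in reaction energy by 17.0 kcal/mol.

In a conductor-like polarizable continuum model of toluene the reaction energy of the trimethylsilyl member is 25.2 kcal/mol and that of the chloro member 7.8 kcal/mol; the difference comes to 17.4 kcal/mol, and the lower value belongs to the chloro member.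

On paper, the chloro member's reaction forwards and the trimethylsilyl member's backwards add up to an exchange, whose energy is the chloro member's reaction energy less the trimethylsilyl member's.

As the medium changes, the trimethylsilyl member's reaction energy shifts by +0.9 kcal/mol, the chloro member's by +0.5 kcal/mol: the difference goes from -17.0 kcal/mol to -17.4 kcal/mol, a change of 0.4 kcal/mol.

In this class, where 341 pairs of 235 reactions are counted, signs aside, the median is 0.9 kcal/mol for a reaction energy's shift and 0.2 kcal/mol for a difference's change, and 0.5 kcal/mol bounds the change in eight pairs out of ten; ranking is possible in the gas phase for 196 pairs: in the conductor-like model of toluene the ranking comes out the same in 190, opposite in none, too close to call in 6; this pair is part of that count.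

For a pair of the class that was not counted, the difference in the gas phase is kept as the estimate in the conductor-like model of toluene, with 0.5 kcal/mol either way covering eight cases out of ten; the lower member stays the lower in 190 of 196 pairs that can be ranked; single reaction energies are shifted at least twice as much, 0.9 kcal/mol against 0.2 kcal/mol in the median; agreement between the two settings is counted; the accuracy of the continuum model is a separate matter.

For this pair the rule is off by 0.4 kcal/mol, a miss within the 0.5 kcal/mol that covers eight pairs in ten; and the chloro member keeps the lower reaction energy from the gas phase to the conductor-like model of toluene.

How often such an estimate holds was counted on some computed cases of the class; for further cases it may hold less often.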